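Start with what the drawings alone allow. The first partner, `[BH3-:3][NH3+:2]`, has a boron atom B3 with a formal negative charge bonded to a nitrogen atom N2 with a formal positive charge; each of the two carries hydrogens, among them H3 on B3 and H2 on N2. The second partner, `COC[C:8](C)=[O:7]`, is a ketone. Its carbonyl carbon C8 bears a methyl group on one side and a methylene group on the other, and that methylene group carries a methoxy group. O7 is the carbonyl oxygen.

The products are `[BH2:3][NH2:2]` and the alcohol `COC[C@@H:8](C)[OH:7]`. Comparing the two sides tells which bonds must change. H3-C8 forms and H2-O7 forms. B3-H3 breaks and H2-N2 breaks. C8-O7 drops to a single bond. C8 ends with four different groups on it and is a stereocentre in the product as drawn.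

That is all the drawings tell. What remains open has to be asked. Where on the path does the transition state lie? How high is it? Does H2 leave N2 as it arrives at O7, or do these two changes come apart? Each answer needs a number, and each number needs a convention. On energies, what follows is electronic energy at B3LYP-D3(BJ)/def2-SVP in the gas phase wherever nothing else is named, with each barrier counted from the complex of the two partners. On the bonds, the charges are IAO charges and the bond orders are of Wiberg's kind, in the IAO basis.

Now walk from the reactant end. The thing to look at on the climb is each moving hydrogen and its two neighbours: how close H3 stands to C8 and to B3, how close H2 stands to O7 and to N2. In the calculation, 26% into the stretch of the path in which the bonds change, the electronic energy at B3LYP-D3(BJ)/def2-SVP in the gas phase stands at 12.0 kcal/mol above the complex of the two partners; H2-O7 is 1.50 Å long (bond order 0.18), H3-C8 is 1.63 Å long (0.20), H2-N2 is 1.07 Å long (0.72), B3-H3 is 1.26 Å long (0.74).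

Where is the top? Computed along the same path, the transition state comes at 36% of the stretch of the path in which the bonds change. Its height comes out as a 13.6 kcal/mol barrier in electronic energy above the complex of the two partners at B3LYP-D3(BJ)/def2-SVP in the gas phase. A sceptic asks for a second opinion on the same geometry, and that opinion is a 17.0 kcal/mol barrier in electronic energy above the complex of the two partners at ωB97M-V/def2-TZVP//B3LYP-D3(BJ)/def2-SVP in the gas phase.

Next, the question about the proton. H2 has one old partner and one new one, and the bond orders of both can be followed from point to point. By that measure, along the path H2-O7 and H2-N2 change together.

What is left to check is the product end. There the same four distances are worth reading once again, along with the position of the energy relative to the starting complex: 98% into the stretch of the path in which the bonds change, the electronic energy at B3LYP-D3(BJ)/def2-SVP in the gas phase stands at 7.0 kcal/mol below the complex of the two partners; H2-O7 is 0.97 Å long (bond order 0.81), H3-C8 is 1.11 Å long (0.87), H2-N2 is 1.96 Å long (0.07), B3-H3 is 1.93 Å long (0.07).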